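Question: for the rearrangement `C/[CH:6]=[C:4](N)/[N:3]=[C:7](/N)[CH2:9]C>>C[CH:6](/[C:4](N)=[N:3]\[C-:7]=[NH2+])[CH2:9]C`, follow the path from reactant to product and say where the transition state lies, how the two carbon-carbon bonds stand along the way, and how high the barrier is.

Begin at the reactant end, with every bond as drawn. The reactant is `C/[CH:6]=[C:4](N)/[N:3]=[C:7](/N)[CH2:9]C`. Its backbone runs from the alkene carbon C6 to C4, from C4 to the nitrogen N3, and from N3 to C7. C4 and C7 each carry an amino group. C6 bears a methyl group and one hydrogen. C7 also holds the methylene carbon C9, which is the inner carbon of an ethyl group. The product is `C[CH:6](/[C:4](N)=[N:3]\[C-:7]=[NH2+])[CH2:9]C`. Here the ethyl group sits on C6, and C7 is left with only N3 and its own nitrogen as neighbours; it is drawn with a negative formal charge, next to a positively charged nitrogen.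

Reading the two drawings against each other gives the list of changes. C9-C6 forms. C9-C7 breaks. C4-C6 and N3-C7 drop to single bonds, and C4-N3 and the bond from C7 to its amino nitrogen rise to double bonds. The ethyl group therefore moves from one end of the chain C6, C4, N3, C7 to the other end.

Three things are open. Where on the path does the saddle point lie? At which points of the path do the bond that opens and the bond that closes reach the midpoint of their change? How high is the barrier?

Two conventions are needed for what comes next. On bonding, by bond order is meant the Wiberg bond order in the IAO basis. On energies, the level is B3LYP-D3(BJ)/def2-SVP in the gas phase and the energies are given in electronic energy, unless something else is named; a barrier is counted from the minimum at the reactant end of the path.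

Look now at the migrating carbon C9 and its two partners at the start of the stretch: at 1% of the stretch of the path in which the bonds change the electronic energy at B3LYP-D3(BJ)/def2-SVP in the gas phase is 32.6 kcal/mol above the minimum at the reactant end of the path, with C9-C6 at 2.62 Å (bond order 0.02), C9-C7 at 1.77 Å (0.89).

The next thing to watch is the place where C9 stands between C7 and C6 at the top of the profile. In the computed path, at 57% of that stretch the energy is 75.5 kcal/mol, with C9-C6 at 2.18 Å (bond order 0.47), C9-C7 at 2.27 Å (0.39). As to the location of that summit, judged by how far the bond changes have come, the transition state is central.

What of the course of the two bonds at C9? For the bond to the old partner, C9-C7 reaches half of its change at 49% of the stretch of the path in which the bonds change. For the bond to the new partner, C9-C6 reaches half of its change at 59% of that stretch. As to the form of the profile, the path has a single stage.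

Does the barrier keep its size when the energy is evaluated at a second level on the same geometries? The path's own value is a 75.5 kcal/mol barrier in electronic energy above the minimum at the reactant end of the path at B3LYP-D3(BJ)/def2-SVP in the gas phase. The single-point evaluation yields an 80.6 kcal/mol barrier in electronic energy above the minimum at the reactant end of the path at ωB97M-V/def2-TZVP//B3LYP-D3(BJ)/def2-SVP in the gas phase.

It remains to look at C9 on the product side, where the ethyl group has arrived at C6 and C7 stands alone between its two nitrogen atoms: at 99% of the stretch of the path in which the bonds change the electronic energy at B3LYP-D3(BJ)/def2-SVP in the gas phase is 49.3 kcal/mol above the minimum at the reactant end of the path, with C9-C6 at 1.72 Å (bond order 0.92), C9-C7 at 2.53 Å (0.05).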